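What sits on the two carbons of the double bond in `C=N/[CH:5]=[C:6](/[CH3:9])[NH2:8]`? C5 carries one hydrogen and the nitrogen of an imine group with a methylene end. C6 carries the amino group, with N8 as its nitrogen, and the methyl group, with C9 as its carbon. The reactant is one uncharged molecule of six non-hydrogen atoms and holds two double bonds: one between the methylene carbon and the imine nitrogen, the other between C5 and C6. The step as drawn is `C=N/[CH:5]=[C:6](\[NH2:8])[CH3:9]>>C=N[CH:5]([C-:6]=[NH2+:8])[CH3:9]`.

A carbon-carbon bond forms, a carbon-carbon bond breaks, a carbon-nitrogen single bond becomes a double bond and a carbon-carbon double bond becomes a single bond: this pattern the step shares with the other members of its class, steps that start from one molecule, all from a public data set, all recomputed at one level. Of a structure only the changing bonds, and which of them have an atom in common, decide on membership; 10 non-hydrogen atoms is the largest member's size.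

Which atom changes its partner? It is C9. The C9-C6 bond breaks and the new C9-C5 bond forms, in the same step, and the methyl group ends up on the neighbouring carbon.

What becomes of the bonds between the remaining reacting atoms? C6-C5 drops to a single bond, and C6-N8 rises to a double bond.

Which atoms make up the ring at the transition state? C5, C6 and C9 form a three-membered ring there, and N8 lies outside it.

What does each reacting atom bear in `C=N[CH:5]([CH3:9])[C-:6]=[NH2+:8]`? C5 now has four single-bonded neighbours: its hydrogen, the imine nitrogen, the methyl group and C6. C6 has C5 and N8 as its two neighbours, bears no hydrogen and carries a formal negative charge. N8 carries a formal positive charge, which balances it.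

In this class one molecule passes through the saddle point; its barriers here are measured from the minimum at the reactant end of the path, at B3LYP-D3(BJ)/def2-SVP, on that level's own geometries and harmonic frequencies, the gas ideal at 1 atm, 298.15 K. To reach a free energy of activation the electronic barrier is corrected for zero-point energy, for thermal enthalpy and, through minus the temperature times its change, for entropy. A correction of -3.0 kcal/mol leads from this step's barrier of 86.1 kcal/mol in electronic energy to 83.1 kcal/mol in free energy. -0.6 kcal/mol is the entropy term by itself: translation and nearly all rotation of the single molecule carry through to the saddle point unchanged.

-1.6 kcal/mol is the median correction over 110 of the class's steps, and -2.5 kcal/mol to -0.8 kcal/mol holds four in five of them; the step told here lies under that range. The rule to carry over: electronic barrier less 1.6 kcal/mol gives the barrier in free energy, within 0.9 kcal/mol for at least four in five counted steps. Here: 86.1 kcal/mol less 1.6 kcal/mol leaves 84.5 kcal/mol, against 83.1 kcal/mol computed: 1.4 kcal/mol apart, outside the margin.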